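`C[C:4]1=[C:9](c2c(F)c(F)c(F)c(F)c2F)[CH2:3][O:7][S@@:8](=O)[CH2:6]1>>C[C:4]([C:9](c1c(F)c(F)c(F)c(F)c1F)=[CH2:3])=[CH2:6].O=[S:8]=[O:7]`

`COC(=O)[C:9]1=[C:4](C)[CH2:6][S@:8](=O)[O:7][CH2:3]1>>COC(=O)[C:9]([C:4](C)=[CH2:6])=[CH2:3].O=[S:8]=[O:7]`

The two reactions drawn here belong to one class: read from left to right, each is a retro-hetero-Diels-Alder loss of sulfur dioxide from a sultine to a diene.

One group is changed between the two structures, the group on C9: the pentafluorophenyl member carries there a benzene ring with five fluorine atoms, attached through its sixth ring carbon, and the methoxycarbonyl member carries a carbonyl carbon bonded to a methoxy group. Each reactant is a six-membered ring of C4, C9, C3, O7, S8 and C6, with a double bond between C4 and C9. C4 bears a methyl group, C3 and C6 are methylene carbons, and S8 bears a doubly bonded oxygen outside the ring. Both reactions break two bonds of the ring: C6-S8 and C3-O7. No new bond joins atoms that were apart. C4-C9 drops to a single bond, and C6-C4, C9-C3 and O7-S8 each rise to a double bond. The changed group sits directly on C9, an atom of the ring at which no bond breaks; its ring neighbour C3 is the carbon that parts from O7. The products are sulfur dioxide, built from S8, O7 and the oxygen outside the ring, and an open-chain diene that keeps the methyl group on C4 and the varied group on C9.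

The kind of energy and the level stay the same throughout: electronic energy, at B3LYP-D3(BJ)/def2-SVP; a gap is called only where it is larger than 1.0 kcal/mol; the zero of both barriers is the reactant at its lowest located minimum; each structure is the one optimised in the gas phase, with the solvent model added by a single-point calculation.

The pentafluorophenyl member's barrier stands at 22.8 kcal/mol and the methoxycarbonyl member's at 18.9 kcal/mol in the gas phase: the methoxycarbonyl member has the lower barrier, by 3.9 kcal/mol.

In a conductor-like polarizable continuum model of toluene one finds a barrier of 22.8 kcal/mol for the pentafluorophenyl member and of 19.5 kcal/mol for the methoxycarbonyl member: the two lie 3.3 kcal/mol apart, and the methoxycarbonyl member has the lower barrier.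

With the change of medium the pentafluorophenyl member's barrier moves by 0.0 kcal/mol and the methoxycarbonyl member's by +0.6 kcal/mol; taken as the methoxycarbonyl member's barrier less the pentafluorophenyl member's, the gap is -3.9 kcal/mol in the gas phase and -3.3 kcal/mol in the conductor-like model of toluene, a move of 0.6 kcal/mol.

For the 289 pairs counted in this class, which 249 reactions make up, barriers move by 0.3 kcal/mol in the median, gaps by 0.2 kcal/mol, each taken without its sign; in eight of ten pairs the gap moves by 0.5 kcal/mol at most; where the gap is called in the gas phase, in 148 pairs, the order holds in the conductor-like model of toluene in 138, turns in none and is too close to call in 10; this pair is one of those counted.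

If a further pair of this class is in question, carry the gap over from the gas phase to the conductor-like model of toluene unchanged and allow 0.5 kcal/mol, which covers eight cases of ten; against a gap's 0.2 kcal/mol, a barrier's own median move is 0.3 kcal/mol: more, but not twice as much; these numbers leave aside how near the continuum model comes to the truth.

This pair's own move of the gap, 0.6 kcal/mol, lies beyond the 0.5 kcal/mol that covers eight cases of ten; the pair's order holds: the methoxycarbonyl member has the lower barrier in the gas phase and in the conductor-like model of toluene.

How often such an estimate holds was counted on some computed cases of the class; for further cases it may hold less often.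

Each member's transition state is the exo one; the endo paths are not compared here.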